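`CO[C:2](=[O:5])[N-:8][N+:9]#[C:4]c1ccc([N+](=O)[O-])cc1`

On the reactant side, C4 bears a phenyl ring with a nitro group para to it, and C4 is triply bonded to N9. N9 carries a formal positive charge and is bonded to N8, which carries a formal negative charge. N8 is bonded to C2, and C2 holds a methoxy group and a double bond to O5. The step as drawn is `CO[C:2](=[O:5])[N-:8][N+:9]#[C:4]c1ccc([N+](=O)[O-])cc1>>CO[c:2]1[o:5][c:4](-c2ccc([N+](=O)[O-])cc2)[n:9][n:8]1`. As drawn, from left to right, this step is a ring closure of an N-acyl nitrile imine to a 1,3,4-oxadiazole. The ring closes through the carbonyl oxygen of the alkoxycarbonyl group on nitrogen, not through that group's alkoxy oxygen.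

The reactant is an open-chain molecule, and the atoms O5, C2, N8, N9 and C4 form a connected run with O5 and C4 at its two ends. The product is a neutral molecule with a five-membered ring of one oxygen, two nitrogens and two carbons. The new bond on the product side is C4-O5, which joins the two ends of that run. No bond between the labelled atoms breaks outright. C2-O5 drops to a single bond, and N8-C2 rises to a double bond. C4-N9, a triple bond on the reactant side, is a double bond in the product once the ring is written with localised bonds. In the product, C4 has three partners, namely O5, N9 and a carbon of the nitrophenyl ring, where the reactant gives it two. O5 now has two carbon partners, C2 and C4. The formal charges on N8 and N9 are absent from the product, where both are neutral ring nitrogens.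

All energies are electronic energies in the gas phase; a reaction energy is the difference between the reactant and the product, each at its lowest located minimum; both levels are run on one set of geometries, from B3LYP-D3(BJ)/def2-SVP. At B3LYP-D3(BJ)/def2-SVP this step's reaction energy is -23.1 kcal/mol; at B3LYP-D3(BJ)/def2-TZVP it is -21.8 kcal/mol; the shift is +1.3 kcal/mol. Over 134 counted steps of this class, shifts run from +0.1 kcal/mol to +1.4 kcal/mol in eight cases of ten, with a median of +0.9 kcal/mol; this step is among those counted and lies inside that span. Given a further step of the class, add 0.9 kcal/mol to the value at B3LYP-D3(BJ)/def2-SVP, and the result estimates that step's reaction energy at B3LYP-D3(BJ)/def2-TZVP, give or take 0.8 kcal/mol (how far that span reaches from its median); that margin is on the change of level alone. Worked on this step, -23.1 kcal/mol plus 0.9 kcal/mol makes -22.2 kcal/mol, where B3LYP-D3(BJ)/def2-TZVP gives -21.8 kcal/mol, 0.4 kcal/mol away, inside the margin. This step's reaction energy is better taken from ωB97M-V/def2-TZVP, which on the same geometries gives -32.3 kcal/mol.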